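Take the reaction as drawn, and start with the groups at its reacting atoms: `C[Si](C)(C)O[C:3](=[CH2:8])[CH2:4][S@@:9](C)=[O:2]>>C[Si](C)(C)O[C:3]([CH2:8][O:2][S:9]C)=[CH2:4]`. As drawn, from left to right, this step is a [2,3]-sigmatropic rearrangement of an allylic sulfoxide or selenoxide (the Mislow-Evans type). What does C3 carry in the reactant? You find a trimethylsilyloxy group, a double bond to the terminal methylene C8, and a single bond to a second methylene, C4. What lies on the far side of C4? That is S9, the sulfoxide sulfur, drawn as a stereocentre and bearing a methyl group and the oxygen O2. Now compare the two sides: which bonds have to change? C8-O2 forms, and C4-S9 breaks. Between the three carbons, C8-C3 drops to a single bond, and C3-C4 rises to a double bond; at the sulfur, S9-O2 drops to a single bond. What do you find at the ends of the product? C4 is now the terminal methylene, while C8 is a methylene bearing O2, and O2 links it to S9. In the product, S9 has two neighbours, O2 and the methyl carbon, and carries no stereo mark. All barriers rest on electronic energies from B3LYP-D3(BJ)/def2-SVP; every barrier is taken from the reactant at its lowest located minimum; every structure stays as optimised in the gas phase; a solvent model changes the energy alone. In the gas phase this step's barrier is 18.6 kcal/mol; in a conductor-like polarizable continuum model of acetonitrile it is 19.9 kcal/mol: a change of +1.3 kcal/mol. Looking at all 157 counted steps of this class, this change of medium moves the barrier by +2.8 kcal/mol in the median; +1.9 kcal/mol to +3.4 kcal/mol covers eight of ten steps; this step belongs to those counted and lies below that span. If a further step of this class is in question, add 2.8 kcal/mol to the value in the gas phase, and the result estimates that step's barrier in the conductor-like model of acetonitrile; the margin that goes with the estimate is 0.9 kcal/mol (so far does the span reach from its median); what the margin covers is the shift's spread among the counted steps, not a model's error. Taking this step as the case, 18.6 kcal/mol plus 2.8 kcal/mol is 21.4 kcal/mol, and the calculation in the conductor-like model of acetonitrile has 19.9 kcal/mol, and that leaves 1.5 kcal/mol, outside the margin; had nothing been added, only 1.3 kcal/mol would lie between the two: this step is served better without the rule. With the geometries unchanged, a better level, ωB97M-V/def2-TZVP, gives this step a gas-phase barrier of 31.9 kcal/mol.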